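A: On seeing the structures, the forecaster thought of a shift of one carbon from a nitrogen to a carbon two atoms further on. The reactant is `[H]/N=[CH:4]/[N:9](N)[C:2](N)=[C:5](C)C` and the product is `[H]/N=[CH:4]/[C:5](C)(C)/[C:2](N)=[N:9]/N`.

B: Read me the connectivity before anything else.

A: C4 is the carbon that bears the imine nitrogen and one hydrogen. In the reactant it is bonded to N9. N9 also bears an amino group and is bonded to C2. C2 bears its own amino group and is drawn with a double bond to C5, which carries two methyl groups. In the product C4 sits on C5.

B: Which bonds change, then?

A: C5-C4 forms. N9-C4 breaks. As drawn, N9-C2 rises to a double bond, and C2-C5 drops to a single bond. The reacting atoms C4, N9, C2 and C5 make a ring of four atoms at the transition state.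

B: How did the forecaster get from there to a barrier?

A: The forecaster reasoned that C4 should be the electrophilic partner and C5 the nucleophilic one. It reasoned that the amino groups would push electron density toward C5. The forecaster pictured the carbon attacking C4 while the nitrogen is expelled.

B: That argues for an easy step. What stood against it?

A: The forecaster argued that a migration through so small a ring should be penalised on orbital grounds. It thought that the polar character would soften this penalty, but that it would stay. The forecaster also expected the donors on C2 and N9 to support positive character at C2 on the way. The forecaster concluded that the barrier should be high but still short of extreme.

B: And the geometry?

A: The forecaster reasoned that making and breaking would go on side by side in the small ring, so both partial bonds should be stretched beyond ordinary lengths. It expected the forming bond to be the longer of the two. The forecaster judged that the energy change of the step would be small, so the transition state should lie midway along the path.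

B: Then the calculation. Start with the forming bond.

A: The optimised saddle point has a C5-C4 distance of 1.92 Å at the transition state, on the way to a C5-C4 distance of 1.52 Å at the product end of the path. The blind forecast of 2.15 Å for C5-C4 at the transition state was 0.23 Å too long.

B: What about the bond to nitrogen?

A: It starts from an N9-C4 distance of 1.38 Å at the reactant end of the path, and the saddle point shows an N9-C4 distance of 1.50 Å at the transition state. On that length, the forecast of 1.95 Å for N9-C4 was 0.45 Å too long.

B: Lengths are one measure. How far have the bonds come by bond order?

A: A convention comes with that: bond orders are Wiberg bond orders in the IAO basis and charges are IAO charges, at B3LYP-D3(BJ)/def2-SVP. The forming bond has a C5-C4 bond order of 0.56 at the transition state, and the breaking one keeps an N9-C4 bond order of 0.83.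

B: And the two bonds that only change their order?

A: The computed structure carries an N9-C2 bond order of 1.45 and a C2-C5 bond order of 1.03.

B: Put the two main bonds on a common scale.

A: C5-C4 stands at 57% of its change in bond order, and N9-C4 stands at 29% of its change in bond order. As for the sequence, at the transition state, C5-C4 is further along than N9-C4. Making and breaking are thus less in step than the forecaster's side-by-side guess suggested.

B: Where does that place the saddle point on the path?

A: The two forming and breaking bonds have made 43% of their change in bond order on average at the transition state. Concerning its position, the blind forecast that the transition state would be central holds: the transition state is central.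

B: Now the energies. What is the convention?

A: For all of them, unless something else is named, an energy here is an electronic energy at M06-2X/def2-TZVP on geometries from B3LYP-D3(BJ)/def2-SVP in the gas phase, and a barrier is counted from the minimum at the reactant end of the path.

B: What separates the two ends of the path?

A: The step comes with a -3.9 kcal/mol reaction energy in electronic energy between the minima at the two ends of the path at M06-2X/def2-TZVP//B3LYP-D3(BJ)/def2-SVP in the gas phase.

B: How high is the barrier, and do the functionals differ?

A: With the saddle point and the minima on both sides kept as optimised at B3LYP-D3(BJ)/def2-SVP, the barrier in electronic energy above the minimum at the reactant end of the path in the gas phase comes to 45.2 kcal/mol at B3LYP-D3(BJ)/def2-SVP, 44.5 kcal/mol at ωB97M-V/def2-TZVP and 46.5 kcal/mol at M06-2X/def2-TZVP.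

B: And against the figure given beforehand?

A: The blind forecast of 36.0 kcal/mol for the barrier in electronic energy above the minimum at the reactant end of the path at M06-2X/def2-TZVP//B3LYP-D3(BJ)/def2-SVP in the gas phase was 10.5 kcal/mol too low.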